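The bonds to be made and broken stand in the labels of `C[C:6]#[CH:2].C[S:5][OH:9]>>C[C:6](=[CH2:2])[S@:5](C)=[O:9]`: O9-H9 breaks, C2-H9 forms at the terminal carbon of the alkyne, and C6-S5 forms at its internal carbon. The left-hand molecule is propyne, a terminal alkyne with three carbons. Its triple bond joins C2, which carries one hydrogen, to C6, which carries a methyl group. The right-hand molecule is methanesulfenic acid, in which S5 holds a methyl group and a single bond to O9, and O9 holds H9. In the product C2-C6 is a double bond, C2 is a methylene end, C6 carries S5 beside its methyl group, and O9, now free of hydrogen, is drawn doubly bonded to S5, a sulfur with a defined configuration.

We have computed 38 reactions of this reaction's class ourselves and counted them into a card (the numbers of one class's reactions, counted together); as drawn, each of them is a syn addition of a sulfenic acid to an alkyne over five centres, giving the vinyl sulfoxide; they all pair ethyne or a terminal alkyne with methanesulfenic acid or another sulfenic acid; their size: 5 to 9 non-hydrogen atoms in all. From member to member of the card the group on the triple bond and the group on the sulfur of a sulfenic acid change. Measured from the separated molecules, every barrier here is an electronic energy at ωB97M-V/def2-TZVP//B3LYP-D3(BJ)/def2-SVP in the gas phase. Half of the card's barriers lie under 13.2 kcal/mol, half over it; the middle eight tenths reach from 8.6 kcal/mol to 15.7 kcal/mol. The card checks itself: one member is left out and estimated by the median of the rest, and so each in turn; the mean miss is 1.9 kcal/mol, and for 61% of the members the estimate comes within two kcal/mol. Without this reaction in the count the card's median, its estimate, is 13.1 kcal/mol. For this reaction the calculation gives a barrier of 13.8 kcal/mol. That lies inside the span of the card's middle eight tenths. The estimate is 0.7 kcal/mol too low; this miss is smaller than the card's mean error, 1.9 kcal/mol. At the saddle point, for C2-H9 the card's middle eight tenths run from 1.43 Å to 1.59 Å, the card's estimate is 1.46 Å, the calculated length 1.44 Å; for C6-S5 the card's middle eight tenths run from 2.32 Å to 2.42 Å, the card's estimate is 2.38 Å, the calculated length 2.39 Å; for O9-H9 the card's middle eight tenths run from 1.08 Å to 1.17 Å, the card's estimate is 1.15 Å, the calculated length 1.17 Å.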